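`C[N:6]([C:8](O)=[O:2])[C:9](N)=O`

The ring of four reacting atoms at the saddle point, N6, C8, O2 and C9, belongs to this step: `C[N:6]([C:8](O)=[O:2])[C:9](N)=O>>C/[N:6]=[C:8](\O)[O:2][C:9](N)=O`. The steps classed with this one are steps that start from one molecule, taken from two public data sets and computed anew; they share one pattern of bonds with it: a carbon-oxygen bond forms, a carbon-nitrogen bond breaks, a carbon-nitrogen single bond becomes a double bond and a carbon-oxygen double bond becomes a single bond. For the class it counts which bonds change and which of them share an atom, nothing else in the molecule; no member has more than 10 non-hydrogen atoms. The reactant is a neutral open-chain molecule built around the nitrogen N6, which carries three carbon substituents: a methyl group, the carbon C8 and the carbon C9. C8 is the carbon of a carboxylic acid group: it bears a hydroxyl group and is double-bonded to the oxygen O2. C9 is the carbonyl carbon of a urea unit: it bears a terminal amino group and a carbonyl oxygen of its own, an atom without a label. In the drawing, O2 stands two bonds from N6 and three bonds from C9. Four bonds change among these atoms. C9-O2 forms, and N6-C9 breaks. N6-C8 rises to a double bond, and C8-O2 drops to a single bond. The product is an isomer of the reactant in which O2 is a new bridge between C8 and C9. N6 now bears the methyl group and its double bond to C8 alone; C8 bears the hydroxyl group, O2 and that double bond; C9 bears the amino group, its carbonyl oxygen and O2. One level throughout, B3LYP-D3(BJ)/def2-SVP, gas phase, geometries and harmonic frequencies included; in this class one molecule passes through the saddle point; each barrier is taken from the minimum at the reactant end of the path. To the electronic barrier is added the change in zero-point energy, the energy that a molecule's vibrations keep even at absolute zero. For this step the calculation gives 56.5 kcal/mol in electronic energy and 54.1 kcal/mol with zero-point energy: its correction is -2.4 kcal/mol. Four in five of 111 counted steps of the class show a correction from -2.8 kcal/mol to -1.6 kcal/mol, median -2.5 kcal/mol; this step's correction lies inside that range. For a further step of the class: its electronic barrier less 2.5 kcal/mol, margin 0.9 kcal/mol: enough in at least four of five counted steps. For this step the median correction gives 54.0 kcal/mol, the computed barrier 54.1 kcal/mol: a gap of 0.1 kcal/mol, inside the margin.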